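Start with what the drawing alone can vouch for: `C[C@@H:9]1[CH:7]=[C:6](c2ccoc2)[CH2:3][C:5](=O)[O:8]1`. Its ring has six atoms: C3, C5, O8, C9, C7 and C6. C9 carries a methyl group and is bonded to the ring oxygen O8. C5 carries the carbonyl oxygen and is bonded to O8 as well. C6 carries a furan ring and is joined to C7 by the double bond. C3 is a methylene between C5 and C6.

What has to change between the two sides? The step as drawn is `C[C@@H:9]1[CH:7]=[C:6](c2ccoc2)[CH2:3][C:5](=O)[O:8]1>>C/[CH:9]=[CH:7]/[C:6](c1ccoc1)=[CH2:3].O=[C:5]=[O:8]`. C3-C5 breaks and C9-O8 breaks. C3-C6 rises to a double bond, C7-C9 rises to a double bond, O8-C5 rises to a double bond, and C6-C7 drops to a single bond. As drawn, from left to right, this step is a retro-hetero-Diels-Alder loss of carbon dioxide from a 3,6-dihydro-2-pyranone to a diene.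

That much needs no calculation. What remains open? How high is the saddle point between these two sides, and how far does that number differ from level to level? Before any number can be weighed, its footing has to be known. The saddle point and the minima on both sides were optimised at B3LYP-D3(BJ)/def2-SVP, and each other level here is a single point on those geometries. The level is B3LYP-D3(BJ)/def2-SVP in the gas phase and the energies are given in electronic energy, unless something else is named; a barrier is counted from the reactant at its lowest located minimum.

A careful reader asks for the shifts before the values. What does B3LYP/6-31G(d) do to the barrier? Set against B3LYP-D3(BJ)/def2-SVP, B3LYP/6-31G(d)//B3LYP-D3(BJ)/def2-SVP moves the barrier, counted from the reactant at its lowest located minimum, by 0.4 kcal/mol, which counts as about the same, both in electronic energy in the gas phase. And B3LYP-D3(BJ)/def2-TZVP, on the same geometries? Set against B3LYP-D3(BJ)/def2-SVP, B3LYP-D3(BJ)/def2-TZVP//B3LYP-D3(BJ)/def2-SVP lowers the barrier, counted from the reactant at its lowest located minimum, by 3.5 kcal/mol, both in electronic energy in the gas phase. What of M06-2X/6-31G(d)? Set against B3LYP-D3(BJ)/def2-SVP, M06-2X/6-31G(d)//B3LYP-D3(BJ)/def2-SVP raises the barrier, counted from the reactant at its lowest located minimum, by 9.4 kcal/mol, both in electronic energy in the gas phase. What of PBE0-D3(BJ)/def2-TZVP? Set against B3LYP-D3(BJ)/def2-SVP, PBE0-D3(BJ)/def2-TZVP//B3LYP-D3(BJ)/def2-SVP raises the barrier, counted from the reactant at its lowest located minimum, by 2.0 kcal/mol, both in electronic energy in the gas phase. And what of ωB97X-D/6-311+G(d,p)? Set against B3LYP-D3(BJ)/def2-SVP, ωB97X-D/6-311+G(d,p)//B3LYP-D3(BJ)/def2-SVP raises the barrier, counted from the reactant at its lowest located minimum, by 2.9 kcal/mol, both in electronic energy in the gas phase.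

A shift is only a difference, and the values themselves still have to be seen, in the same order of levels, behind the geometry's own. The barrier in electronic energy above the reactant at its lowest located minimum in the gas phase, always with the saddle point and the minima on both sides as optimised at B3LYP-D3(BJ)/def2-SVP, comes to 32.7 kcal/mol at B3LYP-D3(BJ)/def2-SVP, 32.3 kcal/mol at B3LYP/6-31G(d), 29.2 kcal/mol at B3LYP-D3(BJ)/def2-TZVP, 42.2 kcal/mol at M06-2X/6-31G(d), 34.7 kcal/mol at PBE0-D3(BJ)/def2-TZVP and 35.6 kcal/mol at ωB97X-D/6-311+G(d,p).

One question remains. What separates the ring from the diene and carbon dioxide in energy, and does the sign of that number stay the same at every level? The calculation gives a reaction energy of 5.6 kcal/mol in electronic energy between the separate, relaxed molecules of the two sides at B3LYP-D3(BJ)/def2-SVP in the gas phase. Next in line comes a reaction energy of 1.8 kcal/mol in electronic energy between the separate, relaxed molecules of the two sides at B3LYP/6-31G(d)//B3LYP-D3(BJ)/def2-SVP in the gas phase. For the same step there is also a reaction energy of -0.8 kcal/mol in electronic energy between the separate, relaxed molecules of the two sides at B3LYP-D3(BJ)/def2-TZVP//B3LYP-D3(BJ)/def2-SVP in the gas phase. Then comes a reaction energy of 10.5 kcal/mol in electronic energy between the separate, relaxed molecules of the two sides at M06-2X/6-31G(d)//B3LYP-D3(BJ)/def2-SVP in the gas phase. Beside it stands a reaction energy of 7.4 kcal/mol in electronic energy between the separate, relaxed molecules of the two sides at PBE0-D3(BJ)/def2-TZVP//B3LYP-D3(BJ)/def2-SVP in the gas phase. Finally there is a reaction energy of 3.3 kcal/mol in electronic energy between the separate, relaxed molecules of the two sides at ωB97X-D/6-311+G(d,p)//B3LYP-D3(BJ)/def2-SVP in the gas phase.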